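Which bonds have to be made and broken in `CC(C)/[CH:2]=[CH:6]/[CH2:8][S@:9](C)=[O:4]>>CC(C)[C@@H:2]([CH:6]=[CH2:8])[O:4][S:9]C`, and what stands at the reacting atoms on each side? The step drawn here, read from left to right, is a [2,3]-sigmatropic rearrangement of an allylic sulfoxide or selenoxide (the Mislow-Evans type). C2-O4 forms and C8-S9 breaks. C6-C8 rises to a double bond, C2-C6 drops to a single bond, and S9-O4 drops to a single bond. The reactant is an open-chain allylic sulfoxide: S9 bears a methyl group, O4 and the methylene carbon C8, and it is a stereocentre as drawn. C8 is joined to C6 of a double bond drawn E, and the other end of that bond, C2, bears one hydrogen and an isopropyl group. The product is an open-chain sulfenate ester, in which O4 joins C2 to S9 and S9 bears the methyl group. C2 is a stereocentre with four different partners: hydrogen, the isopropyl group, O4 and a vinyl group made of C6 and C8, with C8 as its methylene end. The comparison is of electronic energies in the gas phase; the two levels differ in how the energy is computed, not in the structures: the geometries are those of B3LYP-D3(BJ)/def2-SVP; each reaction energy is taken between the reactant and the product, each at its lowest located minimum. At B3LYP-D3(BJ)/def2-SVP this step's reaction energy is -10.3 kcal/mol; at B3LYP-D3(BJ)/def2-TZVP it is 2.9 kcal/mol; that is a shift of +13.2 kcal/mol; so the reaction energy changes sign with the level. Among the 139 steps counted for this class, the median shift is +11.6 kcal/mol and eight of ten fall between +6.5 kcal/mol and +13.0 kcal/mol; this step is among those counted and lies over that span. As to a further step of the class, its reaction energy at B3LYP-D3(BJ)/def2-SVP plus 11.6 kcal/mol stands for the one at B3LYP-D3(BJ)/def2-TZVP, with a margin of 5.1 kcal/mol (how far that span reaches from its median); the margin is on the shift between the two levels alone, not on how accurate either level is. This step by the rule: -10.3 kcal/mol plus 11.6 kcal/mol comes to 1.3 kcal/mol, where B3LYP-D3(BJ)/def2-TZVP gives 2.9 kcal/mol; the two values lie 1.6 kcal/mol apart, inside the margin; since the margin is the span's longer side, a step beyond the end nearer the median can still lie inside it.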